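In `C1C[N+:7]([O-:9])=[CH:1]C1` a five-membered ring holds N7, which bears O9 and is joined by a double bond to C1; N7 carries a formal positive charge and O9 a formal negative one, and C1 bears one hydrogen and a ring methylene group. In the alkyne `CCC[C:8]#[C:2]C` a triple bond links C2, which bears a methyl group, to C8, which bears a propyl group. C1 and O9 are the two atoms that can bond to the triple bond, and the pairing can go two ways. Path 1 is drawn as `C1C[N+:7]([O-:9])=[CH:1]C1.CCC[C:8]#[C:2]C>>CCC[C:8]1=[C:2](C)[C@H:1]2CCC[N:7]2[O:9]1`, where C1-C2 and O9-C8 form. Path 2 is drawn as `C1C[N+:7]([O-:9])=[CH:1]C1.CCC[C:8]#[C:2]C>>CCC[C:8]1=[C:2](C)[O:9][N:7]2CCC[C@H:1]21`, where C1-C8 and O9-C2 form. In either case two bonds form, C1-N7 drops to a single bond, C2-C8 drops to a double bond, and a new five-membered ring closes through C1, N7, O9 and the two alkyne carbons. The products differ in where the substituents stand. In `CCC[C:8]1=[C:2](C)[C@H:1]2CCC[N:7]2[O:9]1` the methyl group stands on C2, the neighbour of C1, and the propyl group on C8, the neighbour of O9. In `CCC[C:8]1=[C:2](C)[O:9][N:7]2CCC[C@@H:1]12` the propyl group stands on C8, the neighbour of C1, and the methyl group on C2, the neighbour of O9. In what follows, bond orders are Wiberg bond orders in the IAO basis and charges are IAO charges, at B3LYP-D3(BJ)/def2-SVP. Three things are open. How far have the new bonds come at each transition state? How high is each barrier? Do the charges on the reacting atoms set the transition states apart? At each transition state the reacting atoms form a ring of five atoms. The optimised structure has C1-C2 at 2.18 Å and O9-C8 at 2.11 Å at the transition state of path 1. The corresponding structure shows C1-C8 at 2.18 Å and O9-C2 at 2.12 Å at the transition state of path 2. On the position of these saddle points along their paths, the transition state is early in both paths. The setting, unless another is named: electronic energy, ωB97M-V/def2-TZVP//B3LYP-D3(BJ)/def2-SVP, the gas phase, with a barrier measured from the separated molecules. How high are the two barriers from this common zero? The barrier in electronic energy above the separated molecules at ωB97M-V/def2-TZVP//B3LYP-D3(BJ)/def2-SVP in the gas phase on path 1, 15.3 kcal/mol, and that on path 2, 15.0 kcal/mol, are about the same. Put as a gap, the barrier in electronic energy above the separated molecules at ωB97M-V/def2-TZVP//B3LYP-D3(BJ)/def2-SVP in the gas phase of path 2 and that of path 1 lie 0.3 kcal/mol apart, which counts as about the same. For the fork set out above, path 2 and path 1 lie too close to name a winner. What, then, of the charges at the two saddle points? On the ring side, the two paths are about the same in the charge on C1 and the charge on O9, all at the transition state. On the alkyne side, the carbon that meets C1 is C2 on path 1 and C8 on path 2, and the carbon that meets O9 is C8 on path 1 and C2 on path 2. The calculation has a charge of -0.13 e on C2 at the transition state of path 1 and a charge of 0.01 e on C8. The rival saddle point carries a charge of -0.13 e on C8 at the transition state of path 2 and a charge of 0.01 e on C2. How do the two products compare with the starting molecules? The reaction energy in electronic energy between the separate, relaxed molecules of the two sides at ωB97M-V/def2-TZVP//B3LYP-D3(BJ)/def2-SVP in the gas phase on path 1, -48.8 kcal/mol, and that on path 2, -49.7 kcal/mol, are about the same. For comparison, the barrier in electronic energy above the separated molecules at B3LYP-D3(BJ)/def2-SVP in the gas phase on path 1, 10.5 kcal/mol, and that on path 2, 10.4 kcal/mol, are about the same.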